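The starting material `CC(C)C[C:1]1=[CH:6][CH2:7][C:2](=[O:5])[C@H:9]1C` is a five-membered ring ketone. Its carbonyl carbon C2 bears the oxygen O5 and is bonded within the ring to two carbons: C7, a methylene group, and C9, which carries a methyl group and one hydrogen and is the ring's stereocentre. C9 is also bonded to C1, which carries the isobutyl group. C1 is joined by the ring's double bond to C6, a carbon with one hydrogen, and C6 closes the ring through C7. Each neighbour of the carbonyl carbon therefore stands next to one end of the ring alkene: C7 next to C6, and C9 next to C1.

The reaction as drawn is `CC(C)C[C:1]1=[CH:6][CH2:7][C:2](=[O:5])[C@H:9]1C>>CC(C)C/[C:1]([CH:6]=[CH2:7])=[CH:9]/C.[C-:2]#[O+:5]`. Two species stand on the right: the open-chain diene `[CH2:7]=[CH:6]/[C:1](=[CH:9]\C)CC(C)C` and carbon monoxide, `[C-:2]#[O+:5]`. Which bonds have to change? Removing C2 from the ring takes two bonds away: C7-C2 breaks and C9-C2 breaks. No bond forms between atoms that were apart in the ketone, and the ring is gone in the product. The drawn diene shows what becomes of the remaining carbons. C7-C6 rises to a double bond, C1-C9 rises to a double bond, and C6-C1 drops to a single bond, which now links the two double bonds of the diene. C7 ends as a terminal methylene group, while C9 keeps its methyl group and C1 keeps the isobutyl group. C2 and O5 depart as a separate molecule, and C2-O5 rises to a triple bond.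

How high is the saddle point for this loss of carbon monoxide? Each number in a solvent rests on single points at the gas-phase geometries, in electronic energy at B3LYP-D3(BJ)/def2-SVP, and is set against the gas phase; the barrier is counted from the minimum at the reactant end of the path; up to 0.5 kcal/mol counts as about the same. The calculation finds a barrier of 56.2 kcal/mol in the gas phase. In the conductor-like model acetonitrile raises the barrier by 2.0 kcal/mol and toluene raises it by 1.1 kcal/mol. In SMD acetonitrile raises the barrier by 3.4 kcal/mol and toluene raises it by 2.6 kcal/mol. Between the conductor-like model and SMD the barrier differs most for toluene: by 1.5 kcal/mol, SMD's being the higher. The charges are IAO charges. The labelled atoms are the ring carbons C1, C2, C6, C7 and C9 and the carbonyl oxygen O5: C7-C2 and C9-C2 break, C7-C6 and C1-C9 rise to double bonds, C6-C1 drops to a single bond, and C2-O5 rises to a triple bond. Signs aside, the labelled atoms bear 0.43 e less charge at the transition state than at the reactant end of the path. In every 100 steps computed alike whose labelled atoms bear over 0.10 e less charge, signs aside, at the transition state, acetonitrile in the conductor-like model lowers the barrier in 31, raises it in 34 and leaves it about the same in 35: this step belongs to the 34 with the higher barrier; in SMD acetonitrile raises this step's barrier.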